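In `CC(=O)c1ccc(/[CH:2]=[S+:6]/[O-:3])cc1.CC(=O)[C:8]#[CH:4]>>CC(=O)c1ccc([C@@H:2]2[S:6][O:3][C:8](C(C)=O)=[CH:4]2)cc1`, the bonds that have to be made are C2-C4 and O3-C8. The step drawn here, read from left to right, is a 1,3-dipolar cycloaddition of a sulfine (a thiocarbonyl oxide) to an alkyne.

The sulfine `CC(=O)c1ccc(/[CH:2]=[S+:6]/[O-:3])cc1` carries its three reacting atoms as a chain, C2, S6 and O3, with S6 between the other two. C2 is joined to S6 by a double bond, and it bears one hydrogen and a benzene ring. That ring has an acetyl group para to C2, and no bond of that group changes in this step. Formal charges stand on the other two atoms of the chain: plus on S6, minus on O3. The alkyne `[CH:4]#[C:8]C(C)=O` brings two reacting atoms, C4 and C8, joined by a triple bond. C4 is the terminal carbon and bears one hydrogen. C8 bears an acetyl group, attached through its carbonyl carbon.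

The labels show how the two molecules are paired. C2, the carbon end of the chain, forms its new bond to the terminal carbon C4. O3, the oxygen end, forms its new bond to C8, the alkyne carbon that bears the acetyl group. Two bonds form in this way. C2-S6 drops to a single bond, and C4-C8 drops to a double bond. Sulfur and oxygen are drawn joined by a single bond on both sides of the arrow.

The product `CC(=O)[C:8]1=[CH:4][C@H:2](c2ccc(C(C)=O)cc2)[S:6][O:3]1` holds a new ring, closed through C2, S6, O3, C8 and C4, and its one double bond lies between C4 and C8. C2 is now a stereocentre, drawn as a single configuration, and S6 and O3 carry no formal charge.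

In this class two molecules meet at the saddle point; level, geometries and harmonic frequencies: B3LYP-D3(BJ)/def2-SVP; ideal gases, 298.15 K, 1 atm each; barriers count from the separated molecules. From electronic to Gibbs free energy a barrier adds three changes: zero-point energy, thermal enthalpy, and entropy times minus the temperature. 6.0 kcal/mol in electronic energy, 19.8 kcal/mol in free energy: a correction of +13.8 kcal/mol. Two molecules become one unit at the saddle point, so free motion turns into vibration: the entropy term alone comes to +13.4 kcal/mol. 615 reactions counted for the class: a median correction of +13.8 kcal/mol, four in five between +12.6 kcal/mol and +15.3 kcal/mol; here it lies inside that range. Adding 13.8 kcal/mol to the electronic barrier of each of these reactions gave the one in free energy to within 1.5 kcal/mol in at least four cases in five: the margin to keep. 6.0 kcal/mol plus 13.8 kcal/mol makes 19.8 kcal/mol; computed: 19.8 kcal/mol; the gap, 0.0 kcal/mol, lies inside the margin. The def2-SVP basis is too small for the bonds of oxidised sulfur. This step's electronic barrier is better taken from ωB97M-V/def2-TZVP, which on the same geometries gives 15.5 kcal/mol.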